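`[CH:1]#[N+:5][NH-:8].C[C:3](CC#N)=[CH2:4]`

Let us begin with what sits on the board. In the alkene, C3 carries a methyl group and a cyanomethyl group, while C4 is a bare methylene end. In the other partner, C1 and N8 each carry one hydrogen, and N5 stands between them with a formal positive charge, N8 bearing a formal negative one. We write the step out in full: `[CH:1]#[N+:5][NH-:8].C[C:3](CC#N)=[CH2:4]>>C[C@@:3]1(CC#N)[CH:1]=[N:5][NH:8][CH2:4]1`. The step drawn here, read from left to right, is a 1,3-dipolar cycloaddition of a nitrile imine to an alkene. Reading the drawing, we see two bonds form, C1-C3 and N8-C4. C1-N5 drops from a triple to a double bond, C3-C4 drops to a single bond, and C3 becomes a ring carbon with four carbon neighbours in a ring of five atoms.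

What should this cost? The forecaster reasoned that an unsubstituted dipole of this kind should be highly reactive, with a low intrinsic barrier. It expected a penalty for building the quaternary carbon at C3. The forecaster concluded that the reactivity of the dipole should outweigh that penalty. For the overall energy, the forecaster argued that two strong sigma bonds should form, and that the dipole should lose its unfavorable charge separation. The new ring and the quaternary carbon should give a slight part of that back. The step should be strongly downhill.

Now we need a scale on the board. Energies are given in electronic energy at ωB97M-V/def2-TZVP//B3LYP-D3(BJ)/def2-SVP in the gas phase and a barrier is counted from the separated molecules, unless something else is named. For this saddle point the calculation gives a barrier that comes to 9.1 kcal/mol above the separated molecules, in electronic energy at ωB97M-V/def2-TZVP//B3LYP-D3(BJ)/def2-SVP in the gas phase. The blind forecast of 12.0 kcal/mol for the barrier in electronic energy above the separated molecules at ωB97M-V/def2-TZVP//B3LYP-D3(BJ)/def2-SVP in the gas phase came out 2.9 kcal/mol too high.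

Next we keep the geometries and swap the level. The barrier in electronic energy above the separated molecules in the gas phase, always with the saddle point and the minima on both sides as optimised at B3LYP-D3(BJ)/def2-SVP, comes to 5.7 kcal/mol at B3LYP-D3(BJ)/def2-SVP, 8.2 kcal/mol at B3LYP-D3(BJ)/def2-TZVP, 11.1 kcal/mol at ωB97X-D/def2-TZVP and 9.1 kcal/mol at ωB97M-V/def2-TZVP. We can write the shifts beside the smallest entry. Set against B3LYP-D3(BJ)/def2-SVP, B3LYP-D3(BJ)/def2-TZVP//B3LYP-D3(BJ)/def2-SVP raises the barrier, counted from the separated molecules, by 2.5 kcal/mol; both barriers are in electronic energy in the gas phase. For the range-separated functional on our list, set against B3LYP-D3(BJ)/def2-SVP, ωB97X-D/def2-TZVP//B3LYP-D3(BJ)/def2-SVP raises the barrier, counted from the separated molecules, by 5.4 kcal/mol; both barriers are in electronic energy in the gas phase.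

Last come the solvent shifts, four entries in all. We begin with the polar solvent: the barrier, counted from the separated molecules, rises by 3.6 kcal/mol on the way from the gas phase into a conductor-like polarizable continuum model of acetonitrile, at B3LYP-D3(BJ)/def2-SVP, in electronic energy. In the second model of that solvent, the barrier, counted from the separated molecules, rises by 2.7 kcal/mol on the way from the gas phase into the SMD (solvation model based on density) continuum model of acetonitrile, at B3LYP-D3(BJ)/def2-SVP, in electronic energy. Turning to the other solvent, the barrier, counted from the separated molecules, rises by 1.9 kcal/mol on the way from the gas phase into a conductor-like polarizable continuum model of toluene, at B3LYP-D3(BJ)/def2-SVP, in electronic energy. In its second model, the barrier, counted from the separated molecules, rises by 1.1 kcal/mol on the way from the gas phase into the SMD (solvation model based on density) continuum model of toluene, at B3LYP-D3(BJ)/def2-SVP, in electronic energy.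

Now we look at where the step leads. The path ends with a reaction energy of -60.5 kcal/mol between the minima at the two ends of the path, in electronic energy at ωB97M-V/def2-TZVP//B3LYP-D3(BJ)/def2-SVP in the gas phase. The geometry's own level gives a reaction energy of -53.4 kcal/mol between the minima at the two ends of the path, in electronic energy at B3LYP-D3(BJ)/def2-SVP in the gas phase. The separated molecules give a reaction energy of -67.0 kcal/mol between the separate, relaxed molecules of the two sides, in electronic energy at ωB97M-V/def2-TZVP//B3LYP-D3(BJ)/def2-SVP in the gas phase. The blind forecast of -52.0 kcal/mol for the reaction energy in electronic energy between the separate, relaxed molecules of the two sides at ωB97M-V/def2-TZVP//B3LYP-D3(BJ)/def2-SVP in the gas phase came out 15.0 kcal/mol too high.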